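On seeing the structures, the forecaster pictured dihydrogen adding in one event to the two termini of a conjugated chain of four atoms. The reactants are `[H]/[N:1]=[C:9](/C)[C:7](N(C)C)=[CH2:6]` and `[H][H]`, and the product is `CN(C)/[C:7]([CH3:6])=[C:9](\C)[NH2:1]`. Read off these drawings, the chain runs N1, C9, C7, C6, with a dimethylamino group on C7 and a methyl group on C9. C6-Ha forms, N1-Hb forms, and Hb-Ha breaks. With the two hydrogen atoms the four chain atoms make a ring of six reacting atoms at the saddle point. Within the chain, C9-N1 drops to a single bond, C7-C9 rises to a double bond, and C6-C7 drops to a single bond.

The forecaster reasoned that the dimethylamino group pushes electron density toward C6, and it reasoned that N1 is likewise a site rich in electrons. With donor character at both termini, the forecaster argued that dihydrogen would have to polarise itself. The forecaster judged additions of this kind to be costly, since the bond between the two hydrogen atoms would have to be weakened while the two new bonds were still incomplete. It thought that the amino donor would ease this cost, and it expected that the donor could not remove it. From this reasoning the forecaster inferred its figure for the barrier.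

On the look of the transition state, the forecaster reasoned that a strongly favoured product would pull the saddle point toward the reactant side. It thought that the difficulty of splitting dihydrogen would push the other way, so its guessed position was central. On the two new bonds, the forecaster argued that nitrogen is the more basic site, so the bond to N1 should be more developed than the bond to C6. The forecaster therefore expected a shorter distance at nitrogen than at carbon.

Now to what the calculation gives, geometry before energy. The saddle point shows lengths of 1.59 Å for C6-Ha and 1.51 Å for N1-Hb and 0.94 Å for Hb-Ha at the transition state. For the electronic description a convention is needed: by bond order is meant the Wiberg bond order in the IAO basis, by charge the IAO charge, at B3LYP-D3(BJ)/def2-SVP on the data set's geometries. The calculation gives C6-Ha with a bond order of 0.38 at the transition state, N1-Hb with a bond order of 0.36 and Hb-Ha with a bond order of 0.53. On the two new bonds: at the transition state, C6-Ha and N1-Hb are about equally far along. On the bond that breaks: Hb-Ha has made 47% of its change in bond order at the transition state. As a mean, on average the three forming and breaking bonds stand at 42% of their change in bond order. The chain of the azadiene has C9-N1 with a bond order of 1.45, C7-C9 with a bond order of 1.36 and C6-C7 with a bond order of 1.40. As to how the dihydrogen unit is polarised, the calculation gives 0.00 e on Ha and 0.06 e on Hb. The two termini carry -0.45 e on N1 and -0.30 e on C6.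

The energies need their convention as well: energies are given in electronic energy at B3LYP-D3/TZVP in the gas phase, unless something else is named, and a barrier is counted from the separate reactants, each as the data set optimised it on its own. The energies are the RGD1 data set's own, at B3LYP-D3/TZVP; the set assigned the saddle point to this reaction with a trained classifier and reports no path followed from it at a DFT level; bond orders and charges are ours, at B3LYP-D3(BJ)/def2-SVP on the data set's geometries. For the addition the calculation gives a 43.6 kcal/mol barrier in electronic energy at B3LYP-D3/TZVP in the gas phase (above the separate reactants, each as the data set optimised it on its own). The balance between the two sides is a reaction energy of -26.6 kcal/mol in electronic energy at B3LYP-D3/TZVP in the gas phase (between the molecules of the two sides, each as the data set optimised it on its own). For the loss of dihydrogen from the product the calculation gives a reverse barrier of 70.2 kcal/mol in electronic energy at B3LYP-D3/TZVP in the gas phase (above the product as the data set optimised it on its own).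

The verdicts can be taken item by item. On the barrier: the blind forecast of 31.0 kcal/mol for the barrier in electronic energy at B3LYP-D3/TZVP in the gas phase (above the separate reactants, each as the data set optimised it on its own) lies 12.6 kcal/mol under the calculated value. On the position of the saddle point: the blind forecast that the transition state would be central holds: this is a central transition state. On the distance at carbon: the blind forecast of 1.55 Å for C6-Ha at the transition state is 0.04 Å shorter than the calculated value and counts as a hit. On the distance at nitrogen: the forecast of 1.35 Å for N1-Hb is 0.16 Å shorter than the calculated value.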